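Notes to self on the sulfide and the bromide. The forecaster could see the structures, the bonds that change, the level and the medium. It could see no number of the calculation: no energy, no length, no charge.

The step as drawn: `C[S:9]CC1OCCO1.N#C[CH2:4][Br:2]>>C[S@@+:9](CC1OCCO1)[CH2:4]C#N.[Br-:2]`. As drawn, from left to right, this step is a bimolecular alkylation of a sulfide by an alkyl halide to a sulfonium salt. Partner A is `C[S:9]CC1OCCO1`, which bears S9, and partner B is `N#C[CH2:4][Br:2]`, which bears Br2 and C4.

Reading the drawing first. S9 is bonded to a methyl group and to a methylene carbon, and that methylene is attached to a five-membered ring with two oxygens. C4 is a methylene carbon bearing the cyano group and Br2. In the same step S9-C4 forms and C4-Br2 breaks. The left side is neutral. The right side is a sulfonium cation, with three carbon neighbours on sulfur, and a bromide anion.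

The forecaster reasoned from the groups around C4. It thought the cyano group would be an excellent activator, with its pi system overlapping the attacked carbon in the trigonal transition state. It expected bromine to be a good leaving group with a weak bond to carbon, and that should also keep the barrier down. The forecaster judged that the dioxolane oxygens were too distant to change the nucleophilicity of S9 much. To the forecaster a soft, polarizable sulfur should pair well with the soft carbon-bromine electrophile. The forecaster concluded that the barrier should come out below that of a simple primary alkyl bromide. For the saddle point it expected C4-Br2 to stand stretched beyond its normal value. It expected S9-C4 to stay somewhat longer than the finished bond. The forecaster reasoned that making ions from neutral reactants should cost energy, and that the transition state should therefore be late rather than central.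

Now the calculation. The path has a single stage, with a single imaginary frequency of 412i cm-1 at its saddle point. Which bonds carry that motion? S9-C4 makes up 53% of the stretching of the two forming and breaking bonds in the imaginary mode, and C4-Br2 makes up 47% of the stretching of the two forming and breaking bonds in the imaginary mode.

Energies next, and the ground rules for them: energies are given in electronic energy at ωB97M-V/def2-TZVP//B3LYP-D3(BJ)/ma-def2-SVP (with p functions on hydrogen) in a conductor-like polarizable continuum model of acetonitrile, unless something else is named, and a barrier is counted from the separated molecules; the geometries were optimised in that medium too. The two ends of the step are linked by a reaction energy of -3.2 kcal/mol in electronic energy between the separate, relaxed molecules of the two sides at ωB97M-V/def2-TZVP//B3LYP-D3(BJ)/ma-def2-SVP (with p functions on hydrogen) in a conductor-like polarizable continuum model of acetonitrile. The forecaster's guess that making ions would cost energy does not hold at this level: the ionic end lies below the neutral end. How high is the climb between them? The calculation puts a 10.2 kcal/mol barrier in electronic energy above the separated molecules at B3LYP-D3(BJ)/ma-def2-SVP (with p functions on hydrogen) in a conductor-like polarizable continuum model of acetonitrile on the step. Next comes a 19.5 kcal/mol barrier in electronic energy above the separated molecules at ωB97M-V/def2-TZVP//B3LYP-D3(BJ)/ma-def2-SVP (with p functions on hydrogen) in a conductor-like polarizable continuum model of acetonitrile. As to the height, the blind forecast of 18.0 kcal/mol for the barrier in electronic energy above the separated molecules at ωB97M-V/def2-TZVP//B3LYP-D3(BJ)/ma-def2-SVP (with p functions on hydrogen) in a conductor-like polarizable continuum model of acetonitrile was 1.5 kcal/mol too low, which counts as a hit.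

What does each partner pay to reach the saddle point? The electronic distortion energy of partner B at B3LYP-D3(BJ)/ma-def2-SVP (with p functions on hydrogen) in a conductor-like polarizable continuum model of acetonitrile, 25.7 kcal/mol, is larger than that of partner A, 0.6 kcal/mol. Against those two costs stands an electronic interaction energy of -16.2 kcal/mol between the two distorted partners at the transition state at B3LYP-D3(BJ)/ma-def2-SVP (with p functions on hydrogen) in a conductor-like polarizable continuum model of acetonitrile.

Now the two bonds, one at a time. For the bond that breaks, the optimised structures have C4-Br2 measuring 1.98 Å at the reactant end of the path and C4-Br2 measuring 2.52 Å at the transition state. The forecast of 2.45 Å for C4-Br2 was 0.07 Å too short, which counts as a hit. For the bond that forms, the same structures have S9-C4 measuring 1.83 Å at the product end of the path and S9-C4 measuring 2.45 Å at the transition state. The forecast of 2.35 Å for S9-C4 was 0.10 Å too short, which counts as a hit.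

One convention comes in here: the charges are IAO charges and the bond orders are of Wiberg's kind, in the IAO basis, at B3LYP-D3(BJ)/ma-def2-SVP (with p functions on hydrogen). Where does the charge go? The sulfur shows a charge of 0.05 e on S9 at the reactant end of the path and a charge of 0.35 e on S9 at the transition state. The attacked carbon shows a charge of -0.30 e on C4 at the reactant end of the path and a charge of -0.22 e on C4 at the transition state. The departing bromine shows a charge of -0.05 e on Br2 at the reactant end of the path and a charge of -0.55 e on Br2 at the transition state. Between the partners, partner A has given up 0.43 e of charge at the transition state, and partner B has taken up 0.43 e of charge at the transition state.

How far have the bonds come? The optimised saddle structure carries a bond order of 0.40 for S9-C4 at the transition state and a bond order of 0.43 for C4-Br2. S9-C4 stands at 41% of its change in bond order, and C4-Br2 stands at 56% of its change in bond order. On average the two forming and breaking bonds stand at 48% of their change in bond order. Now the place of the saddle point on the path: the blind forecast that the transition state would be late does not hold: the saddle point is central.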